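In `C[C:7](C#N)=[N+:5]=[N-:1].N#C[C:4]#[CH:3]>>C[C@:7]1(C#N)[N:5]=[N:1][CH:3]=[C:4]1C#N`, the reacting carbon C7 of the diazo compound carries a methyl group and a cyano group, and it is bonded to N5, which in turn carries the terminal nitrogen N1. In the alkyne, a cyano group sits on the reacting carbon C4, and its neighbour C3 carries a hydrogen. As drawn, from left to right, this step is a 1,3-dipolar cycloaddition of a diazo compound to an alkyne.

What does each molecule bring to the step? The diazo compound `C[C:7](C#N)=[N+:5]=[N-:1]` brings a chain of three atoms, C7, N5 and N1, joined by two double bonds as drawn, with a formal positive charge on N5 and a formal negative charge on N1. The alkyne `N#C[C:4]#[CH:3]` brings the two carbons of its triple bond, C4 and C3.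

Which atoms become bonded? Two bonds form, and each joins one end of the three-atom chain to one end of the triple bond. C7-C4 forms between the two carbons that carry cyano groups. N1-C3 forms between the terminal nitrogen and the carbon that carries the hydrogen.

Which of the bonds already present change as drawn? C7-N5 drops to a single bond. The triple bond C4-C3 becomes a double bond. N5-N1 is drawn as a double bond on both sides of the arrow. The formal charges on N5 and N1 are gone.

What is new in the product? `C[C@:7]1(C#N)[N:5]=[N:1][CH:3]=[C:4]1C#N` holds a five-membered ring. C7 now has four single bonds, to its methyl group, its cyano group, N5 and C4. N1 is bonded to C3, which keeps its hydrogen, and C4 keeps its cyano group.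

Counted from the separated molecules: electronic energies, gas phase, geometries from B3LYP-D3(BJ)/def2-SVP throughout. The barrier of this step: 18.9 kcal/mol at B3LYP/def2-SVP; 11.8 kcal/mol at B3LYP-D3(BJ)/def2-SVP; the move, -7.1 kcal/mol. The 226 steps of its class computed alike show -7.9 kcal/mol in the median for that change, eight of ten between -9.7 kcal/mol and -6.2 kcal/mol: this step lies inside that span. A next step of this class computed alike: its barrier at B3LYP/def2-SVP plus the class's median, give or take 1.8 kcal/mol, is what to expect at B3LYP-D3(BJ)/def2-SVP: it held in eight of ten or more of these steps. For this step the sum is 11.0 kcal/mol and the barrier at B3LYP-D3(BJ)/def2-SVP 11.8 kcal/mol: 0.8 kcal/mol apart, within the allowance.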